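Notes to self on a chain of two computed steps, written so I can rebuild it from the drawings later. The first structure is `[H]/N=C(/N)C(C)(C)[C-]=[NH2+]`, with labels `[H]/N=[C:4](/[NH2:1])[C:6](C)(C)[C-:5]=[NH2+:7]`. Reading it as drawn: C6 is a quaternary carbon that holds two methyl groups, C4 and C5. C4 is an amidine carbon, doubly bonded to an unlabelled nitrogen that bears one hydrogen and singly bonded to the amino nitrogen N1. C5 has two neighbours, C6 and N7. It is drawn with a formal negative charge and a double bond to N7, which carries two hydrogens and the formal positive charge. There is no ring in this drawing.

Which of several like atoms carries a label into the next step is our convention, no finding; otherwise an atom keeps its label throughout. From the first structure to the last, by the labels: C5-C4 and C6-N1 are there at the end and were not at the start; C4-C6 was there at the start and is not at the end.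

Which step carries which of these changes? What does the molecule in the middle look like? How high is each barrier, and where does the chain stand at its last structure?

Step one, told whole. In step 1 C5-C4 forms and C4-C6 breaks. That gives `[H]/N=C(/N)C(N)=C(C)C`, labelled `[H]/N=[C:4](\[C:5]([NH2:7])=[C:6](C)C)[NH2:1]`. In the reactant the amidine group sits on C6; in the product it sits on C5. C5-N7 drops to a single bond, and C5-C6 rises to a double bond. N7 is now a plain amino group on C5, C6 is the dimethyl end of an alkene, and both formal charges are gone from the drawing. There is no ring here either.

At the saddle point C4, C5 and C6 form a three-membered ring, and N7 lies outside it. How far apart are the ring atoms there? The optimised structure has lengths of 1.86 Å for C5-C4 and 1.92 Å for C4-C6 at the saddle point of step 1. Bond orders are Wiberg bond orders in the IAO basis and charges are IAO charges, at B3LYP-D3(BJ)/def2-SVP on the data set's geometries. On that measure the saddle point shows a bond order of 0.50 for C5-C4 at the saddle point of step 1 and a bond order of 0.46 for C4-C6. The two bonds that change their drawn order come out with a bond order of 1.30 for C5-N7 and a bond order of 1.31 for C5-C6.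

What does this step cost in energy? At B3LYP-D3/TZVP in the gas phase, all energies are electronic energies, without zero-point or thermal corrections; a barrier counts from the molecule before its step, optimised on its own. The RGD1 data set reports no path followed from any of these saddle points at a DFT level: it tied each to its reaction by a trained classifier; the energies, at B3LYP-D3/TZVP, are the set's; the bond orders and charges, at B3LYP-D3(BJ)/def2-SVP on its geometries, are ours. The calculation finds a barrier of 31.9 kcal/mol for step 1. With it comes a reaction energy of -34.2 kcal/mol for step 1. The way back has a reverse barrier of 66.1 kcal/mol for step 1.

Step two, read off the alkene just drawn. N1 is the amino nitrogen on C4, C6 is the dimethyl end of the alkene, and C4 and C5 lie between them. In step 2 C6-N1 forms. The result is `[H]/N=C1/[NH2+]C(C)(C)[C-]1N`, labelled `[H]/N=[C:4]1\[C-:5]([NH2:7])[C:6](C)(C)[NH2+:1]1`. The drawing now has a four-membered ring. Its members are N1, C4, C5 and C6. N1 has four bonds as drawn, to C4, to C6 and to two hydrogens, and it bears a formal positive charge. C5-C6 drops to a single bond. C5 takes the formal negative charge and holds its amino group N7. C6 has its two methyl groups plus two ring neighbours. The double bond from C4 to the unlabelled nitrogen is drawn unchanged and now points out of the ring.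

At the saddle point the reacting atoms form a ring of four atoms. How close are N1 and C6 there? The computed geometry has a C6-N1 distance of 1.90 Å at the saddle point of step 2, with a bond order of 0.54 for C6-N1. Around the ring, the other three bonds show a bond order of 1.14 for C5-C6, a bond order of 1.31 for C5-C4 and a bond order of 0.89 for C4-N1. Two of these three are drawn single on both sides of this step, which is worth remembering when reading the drawings alone.

For the energy, the result is a barrier of 63.2 kcal/mol for step 2. Alongside it stands a reaction energy of 52.3 kcal/mol for step 2. For the back reaction there is a reverse barrier of 10.9 kcal/mol for step 2.

That was the last structure; now the chain's energies as a whole. Each step is an entry of its own in the data set; we have joined them: one entry's product is the next entry's reactant, and its energies in the two entries agree within 0.05 kcal/mol. Whether a molecule would take this road, the numbers do not say. How a height is built, shown on step 2: the product of step 1 lies 34.2 kcal/mol below the starting molecule; step 2's barrier is 63.2 kcal/mol; so its saddle point lies 29.0 kcal/mol above the starting molecule. Which point stands on top? The highest point of this chain is the saddle point of step 1, 31.9 kcal/mol above the starting molecule. Where does it all finish? This chain ends 18.1 kcal/mol above the starting molecule. Step 2 has the largest barrier, 63.2 kcal/mol, which is also the largest rise to any later saddle point: judged by electronic energy, it is the slowest step of this chain. The slowest step of this chain is not its highest point: step 2 has the largest barrier, and the highest point is the saddle point of step 1.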